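Notes to self on this step: `C[N+:2](=[CH2:5])[N-:9]C(=O)C(F)(F)F.COC(OC)[C:1]#[CH:4]>>COC(OC)[C:1]1=[CH:4][N:9](C(=O)C(F)(F)F)[N:2](C)[CH2:5]1`.

The forecaster thought that the trifluoroacetyl group on N9 would pull electron density away from that nitrogen and leave a stabilized dipole.

The step drawn here, read from left to right, is a 1,3-dipolar cycloaddition of an azomethine imine to an alkyne.

Partner A is `[CH2:5]=[N+:2](C)[N-:9]C(=O)C(F)(F)F`, which bears N2, C5 and N9, and partner B is `[CH:4]#[C:1]C(OC)OC`, which bears C1 and C4.

Reading the drawing: N2 carries a methyl group and a positive formal charge. It is double-bonded to the methylene carbon C5 and singly bonded to N9, which carries the negative formal charge and the trifluoroacetyl group. In partner B, C1 carries the dimethoxymethyl group and C4 is the terminal carbon with its hydrogen. C5-C1 forms and N9-C4 forms. Each new bond joins one end of the three-atom unit N9, N2, C5 to one carbon of the triple bond. C5-N2 drops to a single bond. C1-C4 is drawn triple on the left and double on the right. The product has a five-membered ring.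

The forecaster reasoned that the acetal group would not conjugate with the triple bond. It reasoned that the alkyne would stay an essentially unactivated pi system. The forecaster assumed that bending an alkyne toward the saddle point would cost energy. The forecaster inferred its barrier figure from the stabilized dipole and that cost of bending.

For the geometry, the forecaster thought that C5 would act as the electrophilic iminium carbon and bond to the internal carbon C1. The forecaster reasoned that N9 would be the electron-rich terminus and would lead the attack on the terminal carbon C4. The forecaster expected C5-C1 to trail because C1 carries the acetal group. N9-C4 was expected to be the shorter and more developed bond at the saddle point. The forecaster pictured both distances above their final values and the alkyne only partly bent; it concluded that the transition state would be early.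

Now the calculation, starting with the shape of the path. The path has a single stage, and the saddle point on it has a single imaginary frequency of 301i cm-1.

How long are the two forming bonds there? The optimised structure has a C5-C1 distance of 2.21 Å at the transition state. The forecast of 2.45 Å for C5-C1 proved 0.24 Å too long. The other forming bond comes with an N9-C4 distance of 2.30 Å. The forecast of 2.15 Å for N9-C4 proved 0.15 Å too short, which counts as a hit. For scale, the finished ring has a C5-C1 distance of 1.51 Å at the product end of the path and an N9-C4 distance of 1.41 Å.

Next, the bonding at those distances. The bond orders are of Wiberg's kind, in the IAO basis and the charges are IAO charges, at B3LYP-D3(BJ)/def2-SVP. The saddle point carries a bond order of 0.30 for C5-C1 at the transition state and a bond order of 0.24 for N9-C4. Alongside them stand a bond order of 1.45 for C5-N2 and a bond order of 2.53 for C1-C4. C5-C1 has made 30% of its change in bond order, and N9-C4 has made 22% of its change in bond order. The forecast that N9-C4 would be the shorter and more developed bond does not hold: C5-C1 is ahead on both counts. The two forming bonds have made 26% of their change in bond order on average. The pair comes with a synchronicity of 0.85 at the transition state. C5-C1 makes up 76% of the stretching of the two forming bonds in the imaginary mode, and N9-C4 makes up 24% of the stretching of the two forming bonds in the imaginary mode. On the look of the saddle point: the blind forecast that the transition state would be early holds: this is an early transition state.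

Last, the energy. Unless the sentence names something else, read every energy as electronic energy at ωB97M-V/def2-TZVP on geometries from B3LYP-D3(BJ)/def2-SVP in the gas phase and every barrier as measured from the separated molecules. End to end, the calculation gives a -61.6 kcal/mol reaction energy in electronic energy between the separate, relaxed molecules of the two sides at ωB97M-V/def2-TZVP//B3LYP-D3(BJ)/def2-SVP in the gas phase.

What does it take to reach the saddle-point geometry? The electronic distortion energy of partner B at B3LYP-D3(BJ)/def2-SVP in the gas phase, 8.0 kcal/mol, is smaller than that of partner A, 13.1 kcal/mol. The 13.1 kcal/mol of electronic energy to distort partner A, the 8.0 kcal/mol of electronic energy to distort partner B and the electronic interaction energy of -18.1 kcal/mol between them add up to the barrier of 3.0 kcal/mol in electronic energy above the separated molecules at B3LYP-D3(BJ)/def2-SVP in the gas phase.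

The step then has a barrier that comes to 9.3 kcal/mol in electronic energy above the separated molecules at ωB97M-V/def2-TZVP//B3LYP-D3(BJ)/def2-SVP in the gas phase. The blind forecast of 18.0 kcal/mol for the barrier in electronic energy above the separated molecules at ωB97M-V/def2-TZVP//B3LYP-D3(BJ)/def2-SVP in the gas phase proved 8.7 kcal/mol too high.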